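Here is the step, read from the groups next to the rhodium outward: `[Rh+2:4]<-1<-2<-3<-4(<-[cH]5[cH]4[cH]1[cH]3[cH-]52)(<-[n:2]1c(-c2ccnc[cH:6]2)cc([nH]c1CCCc1ccccc1)=O)[O:5]C(C)=[O:1]>>[Rh+2:4]1<-2<-3<-4<-5(<-[cH-]6[cH]2[cH]3[cH]4[cH]56)(<-[O:5]=C([OH:1])C)<-[n:2]2c([nH]c(cc2-c2[c:6]1cncc2)=O)CCCc1ccccc1` The ligands of Rh4 at the start include cyclopentadienyl and acetate. Acetate holds on by O5, and its carbonyl oxygen O1 stands free. N2 of a pyrimidinone ring also sits on Rh4, and the pyridine ring attached to the carbon beside N2 carries C6 and H6. A phenylpropyl chain hangs on the carbon at the other side of N2. At the start C6 is within reach of Rh4, a contact that is not drawn. The source of both energies and geometries is a neural network potential named OrbMol v2. The complex bears a single positive charge overall, and the counterion was left out. The step is a metalation of an aromatic carbon by rhodium, with the proton passed to a bound carboxylate. As drawn, Rh4-C6 and H6-O1 form, and C6-H6 breaks. The new bond completes a five-membered ring through N2 and C6. Opening the carboxylate chelate comes before this step and is not in the barrier.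

The forecaster saw the kind of step, the drawing and a short note on the start, and no number. It judged the start well advanced, with the costly work of opening the acetate chelate and bringing the ring to the metal already paid, and it looked for a modest barrier. It pictured a six-membered transfer of H6 to the pendant O1, with the cationic, strongly electrophilic rhodium acidifying the held bond and the electron-poor pyridine ring helping further, while the five-membered metallacycle seemed only mildly strained. For the end it saw acetic acid kept on the metal through its carbonyl oxygen, a strong bond from rhodium to the aryl carbon replacing a weak side-on contact, and a strong bond between oxygen and hydrogen replacing the one between carbon and hydrogen. Yet the neutral acid seemed a poorer ligand than acetate, which held the expected gain in energy to a moderate one. At the saddle point it placed the metal-carbon bond almost formed and the proton in flight, in a fairly balanced transfer to a basic oxygen.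

Now the calculation. OrbMol v2 imitates ωB97M-V/def2-TZVPD, and a small network trained at this level on like steps corrected the electronic energies. Electronic energies contain no zero-point energy, and a hydrogen moves in this step. Gas-phase electronic energy is meant, counted from the first minimum. The computation returns a saddle point 5.3 kcal/mol above the start. One initial conformer underlies the barrier. The guess of 9.0 kcal/mol for the barrier was 3.7 kcal/mol too high. The step ends 14.0 kcal/mol below its start, and the profile gives 19.3 kcal/mol for the reverse step. The guess for the end minus the start, -6.0 kcal/mol, came out 8.0 kcal/mol too high.

On to the bonds themselves, beginning at the metal. At the start Rh4-C6 is 2.46 Å, at the saddle point 2.18 Å, at the end 2.02 Å. On Rh4-C6 at the saddle point the forecaster offered 2.14 Å, which is 0.04 Å too short. Next comes the travelling hydrogen, on its way from the ring to the free oxygen. At the start C6-H6 is 1.09 Å, at the saddle point 1.28 Å. The guess of 1.35 Å for C6-H6 at the saddle was 0.07 Å too long. H6-O1 moves from 1.38 Å in the transition structure to 0.98 Å at the end. Three further readings complete the picture around the metal and the moving atom. The angle C6-H6-O1 is 169° in the transition state, and the angle O5-Rh4-C6 measures 101° in the transition structure. Rh4-O5 passes from 2.02 Å through 2.06 Å at the saddle point to 2.14 Å.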